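Start with what is drawn. The reactant `[O+](/[NH-:7])=[CH:5]/[O:1][CH3:8]` has a methyl group, C8, on the ether oxygen O1. O1 is bonded to the carbon C5, which carries one hydrogen and is doubly bonded to a positively charged oxygen. That oxygen in turn holds N7, a nitrogen with one hydrogen and a formal negative charge. The molecule is neutral overall, with plus and minus on neighbouring atoms.

The product `O([NH:7][CH3:8])[CH:5]=[O:1]` has the same atoms in a new arrangement. The methyl group now sits on nitrogen, N7 is neutral, and O1 has become the carbonyl oxygen of a formyl group. The oxygen that was charged is now a plain bridge between N7 and C5. Reading the two drawings side by side, the methyl carbon changes hands within one molecule: C8-O1 breaks, C8-N7 forms, and C5-O1 rises to a double bond.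

That leaves several things open. How high is the climb for moving a methyl group from oxygen to nitrogen? Where on the path does the transition state lie? And do the bonds change in one go or in separate stages?

Some conventions are needed for the walk along the path. For the energies, what follows is electronic energy at B3LYP-D3(BJ)/def2-SVP in the gas phase wherever nothing else is named, with each barrier counted from the minimum at the reactant end of the path. For the bonding, the bond orders are of Wiberg's kind, in the IAO basis and the charges are IAO charges.

The place to look on the way up is the methyl carbon and its two partners, the oxygen it leaves and the nitrogen it goes to. In the calculation, 25% into the stretch of the path in which the bonds change, the electronic energy at B3LYP-D3(BJ)/def2-SVP in the gas phase stands at 24.0 kcal/mol above the minimum at the reactant end of the path; C8-N7 is 2.39 Å long (bond order 0.32), C8-O1 is 1.84 Å long (0.57).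

Next comes the top itself. On its location, the transition state comes at 32% of the stretch of the path in which the bonds change, and judged by how far the bond changes have come, the transition state is central. The height of that point comes out as a 25.0 kcal/mol barrier in electronic energy above the minimum at the reactant end of the path at B3LYP-D3(BJ)/def2-SVP in the gas phase. A second method applied to the same geometries yields a 24.9 kcal/mol barrier in electronic energy above the minimum at the reactant end of the path at ωB97M-V/def2-TZVP//B3LYP-D3(BJ)/def2-SVP in the gas phase.

How do the two bonds at C8 stand relative to the path as a whole? For the bond to nitrogen, C8-N7 is half changed at 38% of the stretch of the path in which the bonds change. For the bond to oxygen, C8-O1 is half changed at 32% of that stretch. As for the shape of the whole event, along the path the bonds change in one stage.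

What remains is the far end, where the methyl group has arrived on nitrogen and O1 is left as part of the formyl group. The things to check there are again the two distances from C8 and the energy relative to the start. Computed for that end, 99% into the stretch of the path in which the bonds change, the electronic energy at B3LYP-D3(BJ)/def2-SVP in the gas phase stands at 30.7 kcal/mol below the minimum at the reactant end of the path; C8-N7 is 1.73 Å long (bond order 0.94), C8-O1 is 2.42 Å long (0.03).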